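Student: What does this pair of charged nitrogens do with a carbonyl group, and how high is the barrier?

Tutor: Let us take it slowly and begin with the drawing: `O=C1CC/[N+:4](=[CH:9]\C2CC2)[N-:1]1.[CH2:7]=[O:3]>>O=C1CC[N:4]2[C@H:9](C3CC3)[O:3][CH2:7][N:1]12`. On the left stand two molecules. The first holds a ring of five atoms: two nitrogens, two methylene groups and a carbonyl carbon. N4 carries the formal positive charge and N1 the formal negative charge. N1 sits next to the ring carbonyl group, and N4 next to a methylene group. Outside the ring, N4 is double-bonded to C9. C9 bears one hydrogen and a cyclopropyl group. The second molecule is a plain carbonyl compound: C7 carries two hydrogens and is double-bonded to O3.

On the right the two molecules have become one. C9-O3 forms and N1-C7 forms. C9-N4 drops to a single bond, and O3-C7 drops to a single bond. Both formal charges are gone from the drawing. A new ring closes through N4, C9, O3, C7 and N1, and it shares the two nitrogens with the old ring. C9 now carries the cyclopropyl group, one hydrogen, N4 and O3.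

The step drawn here, read from left to right, is a 1,3-dipolar cycloaddition of an azomethine imine to a carbonyl group.

Two things are left for the calculation: the place of the transition state on the path and the height of the barrier. We need a common footing for the numbers: here the level is B3LYP-D3(BJ)/def2-SVP in the gas phase, energies are told in electronic energy and a barrier is measured from the complex of the two partners, save where something else is named. For the bonds, by bond order is meant the Wiberg bond order in the IAO basis.

Where does the transition state lie? The transition state lies at 49% of the stretch of the path in which the bonds change. Look at the pair C9 and O3 and at the pair N1 and C7. 50% of the way along the stretch of the path in which the bonds change, the electronic energy at B3LYP-D3(BJ)/def2-SVP in the gas phase lies 8.1 kcal/mol above the complex of the two partners; C9-O3 measures 2.06 Å (bond order 0.30), N1-C7 measures 1.82 Å (0.56).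

How high is the barrier, then? The climb comes out as a barrier of 8.1 kcal/mol at B3LYP-D3(BJ)/def2-SVP in the gas phase, in electronic energy, above the complex of the two partners. Beside that number comes a barrier of 7.0 kcal/mol at ωB97M-V/def2-TZVP//B3LYP-D3(BJ)/def2-SVP in the gas phase, in electronic energy, above the complex of the two partners.

How far have the two forming bonds come at the transition state? At the transition state the two forming bonds stand, on average, at 40% of their change in bond order; under 40% counts as early and over 60% as late, so it is central; the per cent of the stretch measures something else, the place on the way. Along the path the bonds change in one stage.

Then look again at C9 with O3 and at N1 with C7. 97% of the way along the stretch of the path in which the bonds change, the electronic energy at B3LYP-D3(BJ)/def2-SVP in the gas phase lies 10.5 kcal/mol below the complex of the two partners; C9-O3 measures 1.48 Å (bond order 0.87), N1-C7 measures 1.51 Å (0.92). From the point at 97% of that stretch the energy has 6.6 kcal/mol yet to fall to the minimum at the product end of the path. The calculation gives a reaction energy of -17.1 kcal/mol at B3LYP-D3(BJ)/def2-SVP in the gas phase, in electronic energy, between the minima at the two ends of the path.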